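How far does the barrier of this rearrangement differ from one setting of the calculation to the next?

Let us begin with the drawing, and with the groups around the atoms that react: `COC[C@H:2]([O:9][CH:6]=[CH2:1])[CH:5]=[CH2:8]>>COC/[CH:2]=[CH:5]/[CH2:8][CH2:1][CH:6]=[O:9]`. C2 is the stereocentre of the reactant, and it carries four different things: one hydrogen, the methoxymethyl group, a vinyl group made of C5 and C8, and the ether oxygen O9. The other neighbour of O9 is C6, and C6 belongs to a second vinyl group, made of C6 and C1. So the oxygen stands between two fragments: a vinyl group attached directly on one side, and an allyl unit running C2, C5, C8 on the other. Now walk along the chain from one methylene end to the other: C1, C6, O9, C2, C5, C8. That is six atoms, with a double bond at each end and the single bond O9-C2 at the centre. The methoxymethyl group hangs on C2, outside this chain, and none of its own bonds changes.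

Compare the product as drawn. C1 and C8 are now bonded to each other, so the two methylene ends have met. O9 has parted from C2 and sits on C6 as the oxygen of an aldehyde group. C2 and C5 are joined by a trans double bond, and C2 still bears the methoxymethyl group, so the stereocentre is gone. One open chain has become another, and all of this happens in the same step. At the saddle point the six reacting atoms form a ring in the shape of a chair.

Energies are electronic, at B3LYP-D3(BJ)/def2-SVP; the barrier is counted from the minimum at the reactant end of the path; each number in a solvent rests on single points at the gas-phase geometries and is set against the gas phase; 0.5 kcal/mol or less counts as about the same. For the passage through this chair, the calculation finds a barrier of 24.7 kcal/mol in the gas phase. In the conductor-like model acetonitrile lowers the barrier by 0.5 kcal/mol and toluene lowers it by 0.2 kcal/mol: both count as about the same as in the gas phase. In SMD acetonitrile lowers the barrier by 0.7 kcal/mol and toluene lowers it by 0.8 kcal/mol. Between the conductor-like model and SMD the barrier differs most for toluene: by 0.6 kcal/mol, SMD's being the lower. Charges are IAO charges. The labelled atoms are C1, C2, C5, C6, C8 and O9, the six atoms of the chain as drawn, and at them C1-C8 forms, O9-C2 breaks, C6-O9 rises to a double bond, C2-C5 rises to a double bond, C1-C6 drops to a single bond and C5-C8 drops to a single bond. At the transition state the labelled atoms bear about as much charge, signs aside, as at the reactant end of the path. Take 100 steps computed alike whose labelled atoms bear about as much charge, signs aside, at the transition state: acetonitrile in the conductor-like model lowers the barrier in 51 of them, leaves it about the same in 33 and raises it in 16; this step is among the 33 with about the same barrier; in SMD acetonitrile lowers this step's barrier.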